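Two reactions to keep straight: `COc1cccc[c:9]1[O:1]/[C:2](C)=[N:7]/C>>COc1cccc[c:9]1[N:7](C)[C:2](C)=[O:1]` and `CCC(=O)c1cccc[c:9]1[O:1]/[C:2](C)=[N:7]/C>>CCC(=O)c1cccc[c:9]1[N:7](C)[C:2](C)=[O:1]`.

One class holds both reactions shown: taken from left to right as drawn, either one is a Chapman rearrangement.

Same in the methoxy member and the propanoyl member: the four atoms with changing bonds, C9, O1, C2 and N7. Each left-hand side is one molecule built on a benzene ring. Ring carbon C9 holds O1, O1 holds C2, C2 carries a methyl group and is double-bonded to N7, and N7 carries a methyl group of its own. Each right-hand side is again one molecule, an isomer of its left-hand side. There N7 stands directly on the ring at C9 and also holds C2, and O1 is now a carbonyl oxygen on C2, attached to nothing else.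

The bond changes are identical in the two reactions. C9-N7 is the new bond. C9-O1 is lost. O1-C2 rises to a double bond, and C2-N7 drops to a single bond.

The one changed group is the ring substituent: a methoxy group in the methoxy member, a propanoyl group in the propanoyl member. The methoxy group is attached through its oxygen, the propanoyl group through its carbonyl carbon. Both stand on the ring carbon next to C9, on the left-hand and right-hand sides alike. So the group is on none of the four atoms themselves, but it is next to C9.

What is compared throughout is the reaction energy at B3LYP-D3(BJ)/def2-SVP in the gas phase; right-hand side less left-hand side, taken between the reactant and the product, each at its lowest located minimum: that is either member's reaction energy; neither kind of energy has structures of its own: structures and harmonic frequencies are those of B3LYP-D3(BJ)/def2-SVP; two reaction energies within 1.0 kcal/mol of each other are too close to call; otherwise the more negative one is named as the lower; each free energy is that of ideal gases at 1 atm and 298.15 K.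

In electronic energy, -23.0 kcal/mol is computed as the reaction energy of the methoxy member, -19.5 kcal/mol as that of the propanoyl member; the methoxy member's reaction energy is the lower of the two, by 3.5 kcal/mol.

The methoxy member has a reaction energy of -21.9 kcal/mol in free energy, the propanoyl member one of -18.3 kcal/mol; the methoxy member's reaction energy is the lower of the two, by 3.6 kcal/mol.

The propanoyl member's reaction energy less the methoxy member's equals the energy of an exchange on paper, in which the propanoyl member's reaction runs forwards and the methoxy member's backwards.

The shifts from electronic energy to free energy are +1.1 kcal/mol (the methoxy member) and +1.2 kcal/mol (the propanoyl member); the difference reads +3.5 kcal/mol in electronic energy and +3.6 kcal/mol in free energy and so changes by 0.1 kcal/mol.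

For 178 pairs from 132 reactions of the class, a pair's difference changes by a median of 0.5 kcal/mol, against 1.0 kcal/mol for a reaction energy alone, both as sizes; in eight pairs out of ten the change is 0.9 kcal/mol or less; of 67 pairs with a lower member in electronic energy, that member is still the lower in free energy in 55, the other one in none, and the call is too close in 12; this pair was itself counted.

For one more pair from the class, estimate the difference in free energy by the one in electronic energy; eight times out of ten the two lie within 0.9 kcal/mol; the ranking is kept in 55 of 67 ranked pairs; one reaction energy alone shifts by 1.0 kcal/mol in the median, at least double the 0.5 kcal/mol of a difference; the counts compare one setting with the other and give no verdict on the harmonic treatment.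

This pair's own difference changes by 0.1 kcal/mol between the two settings, within the rule's 0.9 kcal/mol; in electronic energy as in free energy, the lower reaction energy belongs to the methoxy member.

How often such an estimate holds was counted on some computed cases of the class; for further cases it may hold less often.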